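`C1CCC(CC[S@@H+:2][SiH2-:5])C1>>C1CCC(CC[S:2][SiH3:5])C1`

`Fc1cc(F)cc(CC[S@H+:2][SiH2-:5])c1>>Fc1cc(F)cc(CC[S:2][SiH3:5])c1`

Each of the two reactions drawn here, read from left to right, is a shift of a hydrogen from sulfur to silicon in the Lewis adduct of a silylene with a single thiol molecule, the second half of the insertion into the S-H bond, computed in the gas phase.

The single change between the two structures is the ring at the end of the side chain. The cyclopentyl member carries a saturated five-membered carbon ring there; the 3,5-difluorophenyl member carries a benzene ring with a fluorine on each of two ring carbons, and one ring carbon separates each of those from the carbon that holds the chain. Everything else is drawn alike in both. A chain of two methylene carbons runs from the ring to sulfur S2. In the reactants S2 has three bonds, to that chain, to H2 and to silicon Si5, and it bears a formal positive charge. Si5 bears a formal negative charge and two hydrogens of its own. In both reactions the Si5-H2 bond forms and the S2-H2 bond breaks. S2 and Si5 are bonded on both sides of each arrow. The two methylene carbons stand between the ring and S2, so the changed group sits neither on an atom that gains or loses a bond nor next to one. Each product is a neutral molecule: S2 has two bonds, to the chain and to Si5, and Si5 carries three hydrogens.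

One set of geometries, from B3LYP-D3(BJ)/def2-SVP, serves both kinds of energy, and the harmonic frequencies come from there too; gaps of 1.0 kcal/mol or less are left uncalled; the level B3LYP-D3(BJ)/def2-SVP and the gas phase apply to every barrier here; the two barriers have the same kind of zero: the reactant at its lowest located minimum; zero-point-corrected means that the zero-point energy of the harmonic vibrations is added to the electronic energy.

For the cyclopentyl member the barrier in electronic energy is 15.4 kcal/mol, for the 3,5-difluorophenyl member it is 17.1 kcal/mol; the cyclopentyl member's is the lower by 1.7 kcal/mol.

The cyclopentyl member's barrier stands at 13.3 kcal/mol and the 3,5-difluorophenyl member's at 14.6 kcal/mol in the zero-point-corrected energy; between the two lies a gap of 1.3 kcal/mol, the cyclopentyl member being the lower.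

With the change of the kind of energy the cyclopentyl member's barrier moves by -2.1 kcal/mol and the 3,5-difluorophenyl member's by -2.5 kcal/mol: the gap (the 3,5-difluorophenyl member's barrier less the cyclopentyl member's) goes from +1.7 kcal/mol to +1.3 kcal/mol and so moves by 0.4 kcal/mol.

Across 123 counted pairs of 117 reactions in this class, 2.3 kcal/mol is the median size of a barrier's move and 0.1 kcal/mol that of a gap's; eight of ten gaps move by 0.2 kcal/mol or less; of the 50 pairs with a called gap in electronic energy the order is the same in the zero-point-corrected energy for 49, the other way round for none and too close to call for 1; this pair is one of those counted.

Where a further pair of the class comes in, the gap in the zero-point-corrected energy is estimated as the gap in electronic energy, plus or minus 0.2 kcal/mol in eight cases of ten; the barriers themselves move at least twice as far: 2.3 kcal/mol in the median against 0.1 kcal/mol; how true the harmonic treatment is lies outside these numbers.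

This pair's own move of the gap, 0.4 kcal/mol, lies beyond the 0.2 kcal/mol that covers eight cases of ten; the order of the two holds, with the cyclopentyl member the lower in electronic energy as in the zero-point-corrected energy.

How often such an estimate holds was counted on some computed cases of the class; for further cases it may hold less often.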